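The question is how high the barrier of the step `CO/[CH:3]=[CH:8]/[CH:9]=[CH:1]/COC/[CH:6]=[CH:4]/F>>CO[C@H:3]1[CH:8]=[CH:9][C@H:1]2COC[C@H:6]2[C@@H:4]1F` lies, how long the two forming bonds are at its transition state, and where on the path that transition state stands.

The forecaster reasoned that C3, C8, C9 and C1 would serve as the diene and that the fluorinated double bond between C4 and C6 would serve as the dienophile. It reasoned that the methoxy group on C3 would activate this diene only mildly. It argued that a fluorinated alkene would be a poor dienophile, so the electron demand between the two partners should be weak. The forecaster judged that the tether would remove much of the entropic cost of bringing two partners together. It expected a price all the same for bringing the diene into its s-cis form and for folding the tether. The forecaster inferred one figure for the barrier from these terms.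

The forecaster reasoned that the two forming bonds would be unequal. It expected C1-C6 to be the shorter of the two at the transition state because the tether would constrain it and because it would join C1 to a dienophile carbon supposedly made electron-poor by the neighbouring fluorine, though the forecaster was probably mistaken about this polarity, since fluorine's lone-pair donation makes C6 the more electron-rich end of that double bond. It expected C3-C4 to be the longer bond because the pairing of the methoxy-bearing end with the fluorine-bearing carbon should be less favourable. The forecaster concluded that both distances would stay far from their single-bond values while the pi system was partly broken, so that the transition state would sit at the centre of the path.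

The step drawn here, read from left to right, is an intramolecular Diels-Alder reaction.

The drawn structures settle the bookkeeping. The reactant is an open chain with three carbon-carbon double bonds: C3 and C8 share one, C9 and C1 share a second, and C4 and C6 share the third. C3 carries the methoxy group and C4 carries the fluorine. C1 and C6 are linked through a methylene, an oxygen and a second methylene. Two bonds form, C3-C4 and C1-C6. C8-C9 rises to a double bond. C3-C8 drops to a single bond, C9-C1 drops to a single bond and C4-C6 drops to a single bond. The product carries a five-membered ring that holds the oxygen, fused to a six-membered carbon ring. C3, C1, C6 and C4 are its stereocentres.

How high is the climb? Unless something else is named, barriers are counted from the reactant at its lowest located minimum and given in free energy (low modes after Grimme, 1 atm), in the gas phase, at ωB97M-V/def2-TZVP//B3LYP-D3(BJ)/def2-SVP. For the climb to the saddle point the calculation gives a barrier of 31.0 kcal/mol above the reactant at its lowest located minimum, in free energy (low modes after Grimme, 1 atm) at ωB97M-V/def2-TZVP//B3LYP-D3(BJ)/def2-SVP in the gas phase. The blind forecast of 27.0 kcal/mol for the barrier in free energy (low modes after Grimme, 1 atm) above the reactant at its lowest located minimum at ωB97M-V/def2-TZVP//B3LYP-D3(BJ)/def2-SVP in the gas phase proved 4.0 kcal/mol too low. The whole step comes out at a reaction energy of -33.1 kcal/mol between the reactant and the product, each at its lowest located minimum, in free energy (low modes after Grimme, 1 atm) at ωB97M-V/def2-TZVP//B3LYP-D3(BJ)/def2-SVP in the gas phase.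

Now the saddle point itself. The ring fusion at this saddle point is cis. The optimised structure has a single imaginary frequency of 537i cm-1. C3-C4 makes up 55% of the stretching of the two forming bonds in the imaginary mode, and C1-C6 makes up 45% of the stretching of the two forming bonds in the imaginary mode.

Bond by bond, the geometry has C3-C4 at 2.25 Å at the transition state. The forecast of 2.35 Å for C3-C4 proved 0.10 Å too long, which counts as a hit. The other forming bond is C1-C6 at 2.18 Å. The forecast of 2.15 Å for C1-C6 proved 0.03 Å too short, which counts as a hit. C1-C6 at the transition state, 2.18 Å, is shorter than C3-C4, 2.25 Å. The finished bonds come to C3-C4 at 1.53 Å at the product end of the path and C1-C6 at 1.54 Å.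

How far have the bonds come in electronic terms? By bond order is meant the Wiberg bond order in the IAO basis, by charge the IAO charge, at B3LYP-D3(BJ)/def2-SVP. The two forming bonds carry a bond order of 0.34 for C3-C4 at the transition state and a bond order of 0.37 for C1-C6. The diene carbons carry a bond order of 1.40 for C3-C8, a bond order of 1.43 for C8-C9 and a bond order of 1.43 for C9-C1. The fluorine-bearing end has a bond order of 1.46 for C4-C6. The path has a single stage, and along the path C1-C6 and C3-C4 change together. The structure has a synchronicity of 0.95 at the transition state. C3-C4 has covered 34% of the way to its product bond order at the transition state, and C1-C6 has covered 38% of the way to its product bond order. The two forming bonds have made 36% of their change in bond order on average.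

Where on the path, then, does the saddle point stand? The blind forecast that the transition state would be central does not hold: the transition state is early.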